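As drawn, the azide `N#Cc1cccc([N:6]=[N+:7]=[N-:3])c1` has three nitrogens in a row: N6 carries the aryl ring with its cyano group, N7 stands in the middle, and the terminal N3 carries no substituent. In the alkene `C/[CH:8]=[CH:1]/[N+](=O)[O-]` the two reacting carbons are joined by a double bond; C8 carries the methyl group and C1 carries the nitro group. A ring can close only if N6 goes to one of these carbons and N3 to the other, and that choice is the fork.

The path called nitro-bearing carbon at terminal nitrogen is drawn `N#Cc1cccc([N:6]=[N+:7]=[N-:3])c1.C/[CH:8]=[CH:1]/[N+](=O)[O-]>>C[C@H:8]1[N:6](c2cccc(C#N)c2)[N:7]=[N:3][C@@H:1]1[N+](=O)[O-]`: N6-C8 forms and N3-C1 forms. The path called nitro-bearing carbon at substituted nitrogen is drawn `N#Cc1cccc([N:6]=[N+:7]=[N-:3])c1.C/[CH:8]=[CH:1]/[N+](=O)[O-]>>C[C@@H:8]1[N:3]=[N:7][N:6](c2cccc(C#N)c2)[C@H:1]1[N+](=O)[O-]`: N6-C1 forms and N3-C8 forms. On both paths C8-C1 and N6-N7 drop to single bonds. Both products contain a five-membered ring of three nitrogens and two carbons. In `C[C@@H:8]1[C@@H:1]([N+](=O)[O-])[N:3]=[N:7][N:6]1c1cccc(C#N)c1` the aryl-bearing N6 has C8 as its ring neighbour, and in `C[C@@H:8]1[N:3]=[N:7][N:6](c2cccc(C#N)c2)[C@H:1]1[N+](=O)[O-]` it has C1.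

Which end of the azide, then, pairs with which carbon? The forecaster reasoned that the filled orbital of the azide would reach into the empty orbital of the alkene. The forecaster mistakenly thought that N3 would be the nucleophilic end and that the cyano group on the ring would make N6 the poorer end; in an azide the nucleophilic end is the substituted nitrogen, here N6. It reasoned that the carbon remote from the nitro group would be the electrophilic site, and that C1 would be deactivated. On the forecaster's mistaken view of the azide, joining N3 to C8 would then be the matched pairing, and the rival pairing would be mismatched. The forecaster judged that the nitro group beside the aryl-bearing nitrogen would matter less than the electronic factor. The forecaster expected that the nitro-bearing carbon at substituted nitrogen path would have the lower barrier.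

Unless something else is named, barriers are counted from the separated molecules and given in electronic energy, in the gas phase, at ωB97M-V/def2-TZVP//B3LYP-D3(BJ)/def2-SVP. The blind forecast that the nitro-bearing carbon at substituted nitrogen path would have the lower barrier does not hold: the barrier in electronic energy above the separated molecules at ωB97M-V/def2-TZVP//B3LYP-D3(BJ)/def2-SVP in the gas phase on the nitro-bearing carbon at substituted nitrogen path, 19.2 kcal/mol, and that on the nitro-bearing carbon at terminal nitrogen path, 18.7 kcal/mol, are about the same.

How far have the forming bonds come at each transition state? N3-C1 at the transition state of the nitro-bearing carbon at terminal nitrogen path, 2.16 Å, is longer than N6-C8, 2.09 Å. By bond order is meant the Wiberg bond order in the IAO basis, at B3LYP-D3(BJ)/def2-SVP. N6-C8 has covered 37% of the way to its product bond order at the transition state of the nitro-bearing carbon at terminal nitrogen path, and N3-C1 has covered 34% of the way to its product bond order. At the transition state of the nitro-bearing carbon at terminal nitrogen path, N6-C8 and N3-C1 are about equally far along.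

The rival transition state brings N6 toward C1 and N3 toward C8, and there the reacting atoms form a ring of five atoms. N3-C8 at the transition state of the nitro-bearing carbon at substituted nitrogen path, 2.02 Å, is shorter than N6-C1, 2.12 Å. N6-C1 has covered 32% of the way to its product bond order at the transition state of the nitro-bearing carbon at substituted nitrogen path, and N3-C8 has covered 43% of the way to its product bond order.

With both structures described, the two barriers can be set side by side: the barrier in electronic energy above the separated molecules at ωB97M-V/def2-TZVP//B3LYP-D3(BJ)/def2-SVP in the gas phase of the nitro-bearing carbon at terminal nitrogen path and that of the nitro-bearing carbon at substituted nitrogen path lie 0.5 kcal/mol apart, which counts as about the same. The nitro-bearing carbon at terminal nitrogen path and the nitro-bearing carbon at substituted nitrogen path lie too close to name a winner.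

The next question is where each saddle point stands along its own path. The transition state is early in both paths.

The products are a separate matter, with the same ring atoms in both and a different carbon beside N6. The reaction energy in electronic energy between the separate, relaxed molecules of the two sides at ωB97M-V/def2-TZVP//B3LYP-D3(BJ)/def2-SVP in the gas phase on the nitro-bearing carbon at substituted nitrogen path, -31.1 kcal/mol, is lower than that on the nitro-bearing carbon at terminal nitrogen path, -27.7 kcal/mol.

One further comparison concerns the same two saddle points. The barrier in electronic energy above the separated molecules at B3LYP-D3(BJ)/def2-SVP in the gas phase on the nitro-bearing carbon at substituted nitrogen path, 12.8 kcal/mol, and that on the nitro-bearing carbon at terminal nitrogen path, 13.0 kcal/mol, are about the same.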